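The forecaster could see the structures and the bonds that change; it could see no number of any calculation. The drawing is this: `CCO[C:1]#[CH:6].C[BH:7]C>>CCO[C:1](=[CH2:6])[B:7](C)C`. As drawn, from left to right, this step is a hydroboration of an alkyne by a free monomeric borane, boron and hydrogen adding to one side over four centres. Partner A is `[CH:6]#[C:1]OCC`, which bears C1 and C6, and partner B is `C[BH:7]C`, which bears B7 and H7.

Read off the structures, C1 carries the ethoxy oxygen and C6 is the terminal carbon with its one hydrogen. B7 carries two methyl groups and H7. The bonds C1-B7 and C6-H7 form, B7-H7 breaks, and C1-C6 drops to a double bond. Boron thus ends on the carbon that bears the oxygen, and H7 ends on the terminal carbon.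

What could be inferred from that alone? The forecaster reasoned that the ethoxy oxygen would feed its lone pair into the triple bond, which would make C6 the electron-rich end and C1 the end able to bear positive charge. It reasoned that boron would normally seek C6. The forecaster concluded that the drawn path ran against this preference, with positive charge arising on the terminal carbon and no heteroatom to support it. It argued that this mismatch would raise the barrier. It thought the two methyl groups on boron would push the same way. It guessed a figure for the barrier above the complex from these considerations.

The forecaster pictured a carbon-boron bond running ahead of the hydrogen transfer. It reasoned that the unfavourable charge distribution would push the hydrogen transfer somewhat further to compensate. The forecaster guessed a length for C1-B7 and a length for C6-H7 to match. It concluded that the transition state would be central.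

The first thing to pin down is the height of the climb, and for that the terms must be fixed. What follows is free energy (low modes after Grimme, 1 M) at ωB97M-V/def2-TZVP on geometries from B3LYP-D3(BJ)/def2-SVP in the gas phase wherever nothing else is named, with each barrier counted from the complex of the two partners. The calculation gives a barrier in free energy (low modes after Grimme, 1 M) above the complex of the two partners at ωB97M-V/def2-TZVP//B3LYP-D3(BJ)/def2-SVP in the gas phase that comes to 9.0 kcal/mol. The blind forecast of 11.0 kcal/mol for the barrier in free energy (low modes after Grimme, 1 M) above the complex of the two partners at ωB97M-V/def2-TZVP//B3LYP-D3(BJ)/def2-SVP in the gas phase came out 2.0 kcal/mol too high, which counts as a hit.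

What separates the two ends of the path? Next comes a reaction energy of -50.1 kcal/mol in free energy (low modes after Grimme, 1 M) between the minima at the two ends of the path at ωB97M-V/def2-TZVP//B3LYP-D3(BJ)/def2-SVP in the gas phase.

What does each partner spend on reaching its shape at the saddle point? The electronic distortion energy of partner B at B3LYP-D3(BJ)/def2-SVP in the gas phase, 16.7 kcal/mol, is larger than that of partner A, 6.4 kcal/mol. Set against that cost stands an electronic interaction energy of -22.3 kcal/mol between the two distorted partners at the transition state at B3LYP-D3(BJ)/def2-SVP in the gas phase.

Which orbitals face each other across the two partners? The gap from the HOMO of partner A to the LUMO of partner B at B3LYP-D3(BJ)/def2-SVP, 5.8 eV, is smaller than the gap from the HOMO of partner B to the LUMO of partner A at B3LYP-D3(BJ)/def2-SVP, 9.7 eV. And where does charge go? By bond order is meant the Wiberg bond order in the IAO basis, by charge the IAO charge, at B3LYP-D3(BJ)/def2-SVP. Partner A has given up 0.24 e of charge at the transition state, and partner B has taken up 0.24 e of charge at the transition state.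

That leaves the geometry, one bond at a time. How long is C1-B7 at the saddle point? The optimised structure has a C1-B7 distance of 1.79 Å at the transition state. The forecast of 1.80 Å for C1-B7 came out 0.01 Å too long, which counts as a hit.

And C6-H7, the other new bond? The same structure has a C6-H7 distance of 1.95 Å. The forecast of 1.55 Å for C6-H7 came out 0.40 Å too short.

How far has each bond come along its own change? C1-B7 has made 47% of its change in bond order. C6-H7 has made 10% of its change in bond order, and B7-H7 has made 17% of its change in bond order. On average the three forming and breaking bonds stand at 24% of their change in bond order. The blind forecast that the transition state would be central does not hold: this is an early transition state.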